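Bonds to make and break in `COC(OC)[C-:3]([CH:7]=[CH2:5])[N+:4](C)=[CH2:1]>>COC(OC)[C:3]1=[CH:7][CH2:5][CH2:1][N:4]1C`: C1-C5 forms, C3-C7 rises to a double bond, N4-C1 drops to a single bond, and C7-C5 drops to a single bond. As drawn, from left to right, this step is a 1,5-electrocyclisation of a C-vinyl azomethine ylide.

Now the reactant, atom by atom. C3 bears the formal negative charge and has three neighbours: N4, the vinyl carbon C7 and a dimethoxymethyl group, which is one carbon holding two methoxy groups and a hydrogen. N4 bears the formal positive charge; besides C3 it holds a methyl group and the methylene end C1, joined to it by a double bond. C7 has one hydrogen and is double-bonded to C5, the second methylene end. So the chain runs C1, N4, C3, C7, C5: five atoms, with a bare methylene at each terminus and the substituents on the two inner atoms N4 and C3.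

Hydrogens stay where they are drawn: two on C1, two on C5, one on C7, none on C3. The methyl group and the dimethoxymethyl group have no bond on the list of changes.

The product is neutral, with both formal charges gone. Its new feature is a five-membered ring of N4, C1, C5, C7 and C3, closed by C1-C5, with a double bond between C3 and C7 inside the ring, so that C3 now bears N4, C7 and the dimethoxymethyl group.

Barriers from the reactant at its lowest located minimum, in electronic energy, in the gas phase, on geometries optimised at B3LYP-D3(BJ)/def2-SVP. From B3LYP/def2-SVP to B3LYP-D3(BJ)/def2-SVP this step's barrier goes from 12.1 kcal/mol to 11.4 kcal/mol: by -0.7 kcal/mol. Its class, 49 steps computed alike, has a median of -0.5 kcal/mol for that change, with eight of ten from -1.0 kcal/mol to +0.1 kcal/mol: this step lies inside that span. The class's median move, -0.5 kcal/mol, is small: what counts on a next step of this class computed alike is the allowance: the barrier at B3LYP/def2-SVP with the median added came within 0.6 kcal/mol of the barrier at B3LYP-D3(BJ)/def2-SVP in eight of ten or more of these steps. On this step itself 12.1 kcal/mol with the median added gives 11.6 kcal/mol, 0.2 kcal/mol from the 11.4 kcal/mol at B3LYP-D3(BJ)/def2-SVP: within that allowance; with nothing added the two barriers lie 0.7 kcal/mol apart; this step is itself among the 49 steps counted.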